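`O=[S@@:1]1[CH2:4][CH:5]=[CH:9][CH2:8][O:7]1>>O=[S:1]=[O:7].[CH2:4]=[CH:5][CH:9]=[CH2:8]`

`C[Si](C)(C)O[C:5]1=[CH:9][CH2:8][O:7][S@@:1](=O)[CH2:4]1>>C[Si](C)(C)O[C:5]([CH:9]=[CH2:8])=[CH2:4].O=[S:1]=[O:7]`

Each of the two reactions drawn here, read from left to right, is a retro-hetero-Diels-Alder loss of sulfur dioxide from a sultine to a diene.

What stays the same in the hydrogen member and the trimethylsiloxy member is the six-membered ring, which runs S1, C4, C5, C9, C8, O7 and back to S1. S1 is a sulfur that also carries a doubly bonded oxygen outside the ring; it is tied to C4 on one side and to the ring oxygen O7 on the other. C5 and C9 are the two doubly bonded carbons of the ring. The same two bonds break in each reaction: C4-S1 and C8-O7. No new bond appears between atoms that were apart at the start. C4-C5 rises to a double bond, C9-C8 rises to a double bond, O7-S1 rises to a double bond, and C5-C9 drops to a single bond. The one change sits on C5: a plain hydrogen in the hydrogen member, and in the trimethylsiloxy member a group joined through its oxygen, with three methyl groups on silicon. No bond to C5 breaks, and C5 stands directly next to C4, an atom whose bond to S1 breaks. Each reaction releases sulfur dioxide, made of S1 and its two oxygens. The carbon chain C4, C5, C9, C8 remains as an open diene: butadiene from the hydrogen member, and from the trimethylsiloxy member the diene still carrying the group on C5.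

Both members' barriers are counted from the reactant at its lowest located minimum; all barriers here are electronic energies in the gas phase; each structure is the one optimised at B3LYP-D3(BJ)/def2-SVP, whatever the level of its energy; a gap is called only where it is larger than 1.0 kcal/mol.

For the hydrogen member the barrier at M06-2X/def2-TZVP is 26.4 kcal/mol, for the trimethylsiloxy member it is 19.6 kcal/mol: the two lie 6.8 kcal/mol apart, and the trimethylsiloxy member has the lower barrier.

At ωB97M-V/def2-TZVP, the hydrogen member has a barrier of 26.0 kcal/mol and the trimethylsiloxy member one of 18.4 kcal/mol: the trimethylsiloxy member has the lower one, by 7.6 kcal/mol.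

With the change of level the hydrogen member's barrier moves by -0.4 kcal/mol and the trimethylsiloxy member's by -1.2 kcal/mol; taken as the trimethylsiloxy member's barrier less the hydrogen member's, the gap is -6.8 kcal/mol at M06-2X/def2-TZVP and -7.6 kcal/mol at ωB97M-V/def2-TZVP, a move of 0.8 kcal/mol.

Across 240 counted pairs of 221 reactions in this class, 0.3 kcal/mol is the median size of a barrier's move and 0.2 kcal/mol that of a gap's; eight of ten gaps move by 0.5 kcal/mol or less; of the 110 pairs whose gap is called at M06-2X/def2-TZVP, the order is kept at ωB97M-V/def2-TZVP by 98, turned round by none and too close to call for 12; this pair is one of those counted.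

As for a further pair of this class, the gap at M06-2X/def2-TZVP carries over to ωB97M-V/def2-TZVP as it is, within 0.5 kcal/mol in eight cases of ten; a barrier by itself moves by 0.3 kcal/mol in the median, more than a gap (0.2 kcal/mol) but less than twice as far; how true either level is lies outside these numbers.

Here the gap moves by 0.8 kcal/mol and so lies beyond the 0.5 kcal/mol that eight of ten keep; and the order stands: the lower barrier is the trimethylsiloxy member's at M06-2X/def2-TZVP and at ωB97M-V/def2-TZVP.

How often such an estimate holds was counted on some computed cases of the class; for further cases it may hold less often.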